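Start with what hangs on the reacting atoms, as drawn: `[CH:4]#[N+:2][NH-:9].O=C1N(C2CC2)C(=O)[CH:5]=[CH:3]1>>O=C1N(C2CC2)C(=O)[C@H:5]2[NH:9][N:2]=[CH:4][C@@H:3]12`.

As drawn, from left to right, this step is a 1,3-dipolar cycloaddition of a nitrile imine to an alkene.

The small partner on the left carries nothing but hydrogens: C4 has one hydrogen and a triple bond to N2, N2 bears the formal plus charge, and N9 has one hydrogen and the formal minus charge. The other molecule is a maleimide, a five-membered ring with two carbonyl groups flanking the ring nitrogen, and that nitrogen carries a cyclopropyl group. Its alkene carbons, C3 and C5, each have one hydrogen, and each is bonded to a carbonyl carbon.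

On the right stands one bicyclic molecule: a new five-membered ring made of C3, C4, N2, N9 and C5, fused to the imide ring along C3-C5. Two bonds form: C4-C3 joins the carbon end of the small partner to one alkene carbon, and N9-C5 joins its nitrogen end to the other. C3-C5 drops to a single bond, and C4-N2, triple on the left, is a double bond on the right. The formal charges on N2 and N9 are gone from the product, and C3 and C5 are stereocentres there, each with its hydrogen, at the ring fusion.

The two levels differ in how the energy is computed, not in the structures: the geometries are those of B3LYP-D3(BJ)/def2-SVP; the energies are electronic, in the gas phase; by reaction energy is meant the difference between the separate, relaxed molecules of the two sides.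

From B3LYP-D3(BJ)/def2-SVP to ωB97M-V/def2-TZVP this step's reaction energy goes from -65.9 kcal/mol to -70.9 kcal/mol: the reaction energy shifts by -5.0 kcal/mol.

Among the 323 steps counted for this class, the median shift is -5.1 kcal/mol, with eight of ten between -6.4 kcal/mol and -2.9 kcal/mol; this step, one of those counted, lies inside that span.

For a further step in this class, the estimate of the reaction energy at ωB97M-V/def2-TZVP is the value at B3LYP-D3(BJ)/def2-SVP less 5.1 kcal/mol; 2.2 kcal/mol is the margin, that span's farthest reach from its median; that margin is on the change of level alone.

Worked on this step, -65.9 kcal/mol less 5.1 kcal/mol makes -71.0 kcal/mol, against -70.9 kcal/mol at ωB97M-V/def2-TZVP, a gap of 0.1 kcal/mol, inside the margin.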